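`CN(C)/[CH:1]=[CH:6]/[CH:4]=[CH2:5].C/[CH:7]=[CH:9]\[N+](=O)[O-]`

How do these two molecules close a ring, and how hard is that climb?

Begin with the ring of six atoms in which the bonds change, C1, C6, C4, C5, C7 and C9, and keep the drawn step in front of you: `CN(C)/[CH:1]=[CH:6]/[CH:4]=[CH2:5].C/[CH:7]=[CH:9]\[N+](=O)[O-]>>CN(C)[C@H:1]1[CH:6]=[CH:4][CH2:5][C@@H:7](C)[C@H:9]1[N+](=O)[O-]`. As drawn, from left to right, this step is a Diels-Alder reaction. Partner A is `[CH2:5]=[CH:4]/[CH:6]=[CH:1]/N(C)C`, which bears C1, C4, C5 and C6, and partner B is `C/[CH:7]=[CH:9]\[N+](=O)[O-]`, which bears C7 and C9.

Now read the drawing atom by atom. Two bonds have to form, C5-C7 and C1-C9. The double bonds of the chain shift: C5-C4 drops to a single bond, C6-C1 drops to a single bond, and C4-C6 gains double-bond character. In partner B, C7-C9 drops to a single bond. Look next at what sits on the reacting atoms. C1 carries the dimethylamino group, and C5 is a bare methylene end. C7 carries a methyl group, and C9 carries the nitro group.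

That leaves three questions. Which partner gives electrons to the other? Do the two new bonds grow at one pace, or does one of them run on alone? Where between the starting molecules and the product does the saddle point lie, and how high is it?

Take the electrons first. The frontier orbitals offer two pairings, and the gap from the HOMO of partner A to the LUMO of partner B at B3LYP-D3(BJ)/def2-SVP, 2.5 eV, is smaller than the gap from the HOMO of partner B to the LUMO of partner A at B3LYP-D3(BJ)/def2-SVP, 7.7 eV. The charges are IAO charges and the bond orders are of Wiberg's kind, in the IAO basis, at B3LYP-D3(BJ)/def2-SVP. In the calculation, partner A has given up 0.35 e of charge at the transition state. One atom to watch is C9, the carbon bearing the nitro group. The computed path has C9 with a charge of -0.12 e at the reactant end of the path, then C9 with a charge of -0.19 e at the transition state.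

Now the saddle point itself. The optimised structure has a single imaginary frequency of 324i cm-1. Its shape is endo, with the nitro group as the reference group. Its reacting atoms show C5-C7 at 2.07 Å and C1-C9 at 2.85 Å at the transition state. For comparison, the path ends with C5-C7 at 1.54 Å at the product end of the path and C1-C9 at 1.56 Å.

Which of the two new bonds has come further? The bond order of C5-C7 at the transition state, 0.46, is larger than that of C1-C9, 0.09. C5-C7 has covered 44% of the way to its product bond order at the transition state, while C1-C9 has covered 9% of the way to its product bond order. The imaginary mode tells the same atoms apart: C5-C7 makes up 94% of the stretching of the two forming bonds in the imaginary mode. As for the sequence, along the path C5-C7 changes before C1-C9. The path runs in two stages through a single transition state, with no minimum between them.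

To place the saddle point on the path, note that the two forming bonds have made 27% of their change in bond order on average at the transition state. This is an early transition state.

What remains is the height. Unless something else is named, an energy here is a free energy (harmonic, 1 M) at ωB97M-V/def2-TZVP on geometries from B3LYP-D3(BJ)/def2-SVP in the gas phase and a barrier is counted from the separated molecules. The calculation gives a barrier of 23.8 kcal/mol at ωB97M-V/def2-TZVP//B3LYP-D3(BJ)/def2-SVP in the gas phase, in free energy (harmonic, 1 M), above the separated molecules.

And where does the step end? The ring closes with a -21.7 kcal/mol reaction energy at ωB97M-V/def2-TZVP//B3LYP-D3(BJ)/def2-SVP in the gas phase, in free energy (harmonic, 1 M), between the separate, relaxed molecules of the two sides.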